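The question: for the rearrangement `C[C@H:4](O)[N+:8]([O-:7])=[CH2:6]>>C[CH:4](O)[CH2:6][N:8]=[O:7]`, how high is the barrier, how long are the two bonds that form and break at the transition state, and where on the path does that transition state lie?

The forecaster saw only the drawn structures, the bonds that change, the level, the medium and the question, and no number of the calculation. In the drawing, N8 carries a positive formal charge and O7 a negative one. N8 is double-bonded to the methylene carbon C6 and single-bonded to C4, which also bears a methyl group and a hydroxyl group. On the other side, C4 is bonded to C6, and N8 is a nitroso nitrogen doubly bonded to O7. So C4-C6 forms, C4-N8 breaks, N8-O7 rises to a double bond and C6-N8 drops to a single bond.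

The forecaster pictured one migration of C4 from N8 to C6 through a triangle of C4, C6 and N8. It reasoned that C4 would have to hold on to both ends at once. A shift of this kind should be demanding. The hydroxyl and methyl groups should help somewhat by donating electron density to C4, but neither should make a carbon migration cheap. The forecaster reasoned from this to a figure for the barrier. For the geometry, the forecaster expected the forming C4-C6 bond to be stretched beyond a normal single bond and the breaking C4-N8 bond to be somewhat shorter than it. Bond making and bond breaking should be tightly coupled and the reaction should be only modestly exothermic, so the transition state should sit near the middle of the path.

Now the calculation, and with it the height of the climb. Energies are given in electronic energy at ωB97M-V/def2-TZVP//B3LYP-D3(BJ)/def2-SVP in the gas phase, unless something else is named, and a barrier is counted from the minimum at the reactant end of the path. The calculation gives a 57.7 kcal/mol barrier in electronic energy above the minimum at the reactant end of the path at ωB97M-V/def2-TZVP//B3LYP-D3(BJ)/def2-SVP in the gas phase. The blind forecast of 45.0 kcal/mol for the barrier in electronic energy above the minimum at the reactant end of the path at ωB97M-V/def2-TZVP//B3LYP-D3(BJ)/def2-SVP in the gas phase lies 12.7 kcal/mol under the calculated value. For the step as a whole it arrives at a reaction energy in electronic energy between the minima at the two ends of the path at ωB97M-V/def2-TZVP//B3LYP-D3(BJ)/def2-SVP in the gas phase that comes to 6.0 kcal/mol. At this level the step is uphill, so the guess of a modestly exothermic reaction does not hold.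

Two lengths come next, and the bond that goes is the place to begin. The optimised structures have a C4-N8 distance of 1.54 Å at the reactant end of the path and a C4-N8 distance of 2.22 Å at the transition state. The forecast of 1.95 Å for C4-N8 is 0.27 Å shorter than the calculated value. For the new bond the path offers a C4-C6 distance of 1.54 Å at the product end of the path and a C4-C6 distance of 2.42 Å at the transition state. The forecast of 2.05 Å for C4-C6 is 0.37 Å shorter than the calculated value.

The motion across the saddle appears as a single imaginary frequency of 544i cm-1. C4-C6 makes up 42% of the stretching of the two forming and breaking bonds in the imaginary mode, and C4-N8 makes up 58% of the stretching of the two forming and breaking bonds in the imaginary mode.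

Charges on two atoms come next. By bond order is meant the Wiberg bond order in the IAO basis, by charge the IAO charge, at B3LYP-D3(BJ)/def2-SVP. The nitrogen N8 carries 0.27 e on N8 at the reactant end of the path and then 0.02 e on N8 at the transition state. The methylene carbon C6 has -0.26 e on C6 at the reactant end of the path and then -0.21 e on C6 at the transition state.

How far have the bonds come? The two bonds of the migration have a bond order of 0.27 for C4-C6 and a bond order of 0.21 for C4-N8. The two remaining bonds show a bond order of 1.46 for N8-O7 and a bond order of 1.48 for C6-N8. C4-C6 has covered 28% of the way to its product bond order, and C4-N8 has covered 76% of the way to its product bond order. C4-N8 is further along than C4-C6 at the transition state, and along the path C4-N8 changes before C4-C6. Along the path the bonds change in one stage. On average the two forming and breaking bonds stand at 52% of their change in bond order at the transition state. The blind forecast that the transition state would be central holds: this is a central transition state.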